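Given `C[Se@:6](=[O:3])[CH2:9][CH2:2]C1CC1>>C[Se:6][OH:3].C1CC1[CH:2]=[CH2:9]`, with H2-O3 to be made and H2-C2 and C9-Se6 to be broken, what stands on each side of the step?

The step drawn here, read from left to right, is a selenoxide syn elimination.

The left side is one molecule, `C[Se@:6](=[O:3])[CH2:9][CH2:2]C1CC1`, with a stereocentre at Se6 as drawn. Its chain runs from Se6 through the methylene carbon C9 to C2, a second methylene carbon, which bears H2 and the cyclopropyl ring. O3 bears no hydrogen on this side. The right side is two molecules, both neutral as drawn. The first, `C[Se:6][OH:3]`, holds Se6 and O3, with the former H2 now a hydroxyl hydrogen on O3. The selenium-oxygen bond is drawn double on the left and single on the right, and selenium, with three neighbours on the left, has two on the right. The second, `[CH2:9]=[CH:2]C1CC1`, holds C2 and C9, and it is a cyclopropyl ring with a vinyl group. C2-C9 rises to a double bond. C2 has one hydrogen on the right, and C9 is a methylene end with two.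

Each reaction energy is the difference between the separate, relaxed molecules of the two sides: what the product side has, less what the reactant side has; in this class one molecule becomes two; the geometries, the harmonic frequencies and the energies all come from one level, B3LYP-D3(BJ)/def2-SVP in the gas phase. A correction of -2.5 kcal/mol leads from this step's reaction energy of 4.3 kcal/mol in electronic energy to 1.8 kcal/mol with zero-point energy. The correction is a change in zero-point energy, the energy that every vibration keeps even at absolute zero: where one molecule splits, some of its vibrations turn into translation and rotation of the two parts, which takes from the product side's zero-point energy. For the 8,144 computed steps of whatever class in which one molecule becomes two, the largest with 24 non-hydrogen atoms, the corrections have their median at -3.8 kcal/mol; -5.0 kcal/mol to -2.4 kcal/mol holds four in five; for a step whose class is not counted, that gives: electronic reaction energy less 3.8 kcal/mol, margin 1.4 kcal/mol. -2.3 kcal/mol is the median correction of 106 counted steps of this one class; four in five of them lie from -2.7 kcal/mol to -1.9 kcal/mol; this step's own correction lies inside that range. For a further step of the class: take 2.3 kcal/mol off its electronic reaction energy to obtain the one with zero-point energy; margin 0.4 kcal/mol, that range's farthest reach from its median; a margin here is on the correction alone, not on the reaction energy's own accuracy. For this step the coarser estimate is 0.5 kcal/mol, the computed value 1.8 kcal/mol: 1.3 kcal/mol away, inside the coarser rule's margin of 1.4 kcal/mol. Worked with the class's median, 4.3 kcal/mol less 2.3 kcal/mol comes to 2.0 kcal/mol, 0.2 kcal/mol from the computed 1.8 kcal/mol, inside the class's margin of 0.4 kcal/mol; the nearer estimate is the class's.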